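`O[C:8](O)=[CH2:9].C[C:5](N)=[O:3]`

Between C5, C8, O3 and C9 in `O[C:8](O)=[CH2:9].C[C:5](N)=[O:3]>>C[C@:5]1(N)[O:3][CH2:9][C:8]1(O)O`, which bonds have to be made and broken, and how far apart does the barrier of this step lie in two kinds of calculation on one set of geometries? What changes in this step is this: a carbon-carbon bond forms, a carbon-oxygen bond forms, a carbon-carbon double bond becomes a single bond and a carbon-oxygen double bond becomes a single bond; the class of this step holds steps that start from two molecules, taken from a public data set and computed anew, that share one pattern of such changes with it. In the steps of one class the same bonds change and the same ones share an atom; the members have at most 10 non-hydrogen atoms. One molecule, `O[C:8](O)=[CH2:9]`, is an enediol: C8 carries two hydroxyl groups and is double-bonded to C9, a methylene end. The other, `C[C:5](N)=[O:3]`, is acetamide: C5 carries a methyl group and an amino group and is double-bonded to the carbonyl oxygen O3. The new bond C5-C8 joins the amide carbon to the diol carbon, and the new bond O3-C9 joins the carbonyl oxygen to the methylene end. C8-C9 drops to a single bond, and C5-O3 drops to a single bond. At the saddle point the reacting atoms form a ring of four atoms. The product, `C[C@:5]1(N)[O:3][CH2:9][C:8]1(O)O`, is an oxetane, with a four-membered ring of O3, C9, C8 and C5. In it C5 is a stereocentre drawn with one configuration, bearing the methyl group, the amino group, O3 and C8; C8 bears the two hydroxyl groups beside C5 and C9; and C9 is a ring methylene bound to O3. Electronic energies in the gas phase, barriers from the separated molecules; both levels on geometries from B3LYP-D3(BJ)/def2-SVP. This step's barrier is 74.9 kcal/mol at B3LYP/def2-SVP and 68.7 kcal/mol at B3LYP-D3(BJ)/def2-SVP: it moves by -6.2 kcal/mol. The 193 steps of its class computed alike show -5.7 kcal/mol in the median for that change, eight of ten between -7.1 kcal/mol and -4.8 kcal/mol: this step lies inside that span. What carries over to a next step computed alike is the barrier at B3LYP/def2-SVP plus the class's median, with an allowance of 1.4 kcal/mol, as an estimate of the barrier at B3LYP-D3(BJ)/def2-SVP: in the class itself that held for eight of ten or more of the steps. Taken as it is, this step's barrier at B3LYP/def2-SVP misses the one at B3LYP-D3(BJ)/def2-SVP by 6.2 kcal/mol; once the median is added the distance is 0.5 kcal/mol (the sum: 69.2 kcal/mol): within the allowance. This step belongs to the 193 steps counted.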